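The groups that sit on and next to the reacting atoms can be read off the step itself, `CN(C)C(=O)[C:6]1=[CH:2][C@@H:7]2[C:11](=O)[O:5][C@H:8]1[C:9](C(F)(F)F)=[CH:10]2>>O=[C:11]=[O:5].CN(C)C(=O)[c:6]1[cH:8][c:9](C(F)(F)F)[cH:10][cH:7][cH:2]1`. A dimethylamide group sits on C6 and a trifluoromethyl group sits on C9. Both of these carbons are bonded to C8, which also carries O5 and one hydrogen. C7 carries one hydrogen and is bonded to the carbonyl carbon C11. Its neighbours C2 and C10 each bear one hydrogen and no substituent. The step drawn here, read from left to right, is a retro-Diels-Alder loss of carbon dioxide from the bicyclic adduct of a 2-pyrone and an alkyne.

What is the frame of the reactant? Its two bridgehead carbons are C7 and C8, and three bridges of two atoms each join them: C2 with C6, C10 with C9, and C11 with O5. C2-C6 and C10-C9 are each drawn as a double bond. C11 bears a carbonyl oxygen in addition to O5. The atoms C7, C2, C6, C8, C9 and C10 make up a six-membered ring of carbons.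

Which bonds break? C7-C11 breaks, and C8-O5 breaks. Each of these joins a bridgehead carbon to the bridge of C11 and O5. No bond forms here between atoms that were unconnected in the reactant.

Which atoms leave? C11, O5 and the carbonyl oxygen on C11 leave as `O=[C:11]=[O:5]`. O5-C11 rises to a double bond.

What becomes of the six-membered ring? It stays behind as the benzene ring of `CN(C)C(=O)[c:6]1[cH:2][cH:7][cH:10][c:9](C(F)(F)F)[cH:8]1`. C7-C2, C7-C10, C8-C6 and C9-C8 are drawn single in the reactant, and each gains double-bond character. C2-C6 and C10-C9 are drawn double in the reactant and are bonds of the benzene ring in the product.

Where do the groups end up? The dimethylamide group stays on C6 and the trifluoromethyl group stays on C9. C8 lies between these two carbons on the ring and now bears its hydrogen and no oxygen. C7 keeps its hydrogen, and so do C2 and C10.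

A bond's progress is the share made of its change in Wiberg bond order from end to end of the path; the energies, electronic, in the gas phase, at B3LYP-D3(BJ)/def2-SVP, count from the minimum at the reactant end of the path. This step's barrier is 14.8 kcal/mol and its reaction energy -53.6 kcal/mol. The saddle point has C7-C11 at 1.76 Å (bond order 0.64) and C8-O5 at 1.91 Å (bond order 0.46).

The 372 steps of its class, computed alike, have a median of 39% for how far the two breaking bonds have come at the saddle point, and eight of ten lie between 36% and 41%; here it is 39% on the mean: this step lies inside that span. Cut in two at their median reaction energy, -53.4 kcal/mol, these steps stand so: the more downhill half has its saddle points at a median of 39%, the other half at 39%: within a point of each other: in this class the two halves do not part; this step is of the more downhill half. Its class beside two others computed alike, in the order of their median reaction energies; each gives that median and the median of how far the bonds have come at the saddle points: this step's own class, 372 steps: -53.4 kcal/mol, 39%; 407 steps of the kind a 1,3-dipolar cycloaddition of a nitrone to an alkene: -20.2 kcal/mol, 39%; 35 steps of the kind a 1,5-shift of an acyl group from oxygen to nitrogen: -6.4 kcal/mol, 37%. Of every 100 steps of this step's class 0 have the bond in C7-C11's place further along at the saddle point, 83 the one in C8-O5's place, and in 17 the two are level or no call can be made; in this step C8-O5 is the further along. A next step of this step's class has 3 points to allow for around the class's median: eight of ten or more of its steps keep within that.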